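Which bonds change between which atoms in the step `c1coc([C:6](=[O:9])/[CH:1]=[CH:7]\[O:8][SiH3:2])c1>>c1coc(/[C:6]([O:9][SiH3:2])=[CH:1]/[CH:7]=[O:8])c1`, and what sits at the reacting atoms? In the reactant `[O:9]=[C:6](/[CH:1]=[CH:7]\[O:8][SiH3:2])c1ccco1`, the carbonyl carbon C6 carries a furan ring through the ring carbon next to the ring oxygen, and a silyl group with three hydrogens on silicon sits on O8. The step drawn here, read from left to right, is a 1,5-shift of a silyl group between the two oxygens of a silyl enol ether of a 1,3-dicarbonyl compound. The reactant is a ketone at C6 and O9, joined through C1 to C7. C1 and C7 each bear one hydrogen and are linked by a double bond, with C6 and O8 drawn on the same side of it. The product `[O:8]=[CH:7]/[CH:1]=[C:6](\[O:9][SiH3:2])c1ccco1` is an aldehyde at C7 and O8, and its C6 is bonded to the oxygen O9 that carries the silyl group. Si2 passes from O8 to O9: the O9-Si2 bond forms and the O8-Si2 bond breaks. In the chain between the two oxygens, C6-C1 rises to a double bond and C7-O8 rises to a double bond. O9-C6 drops to a single bond, and C1-C7 drops to a single bond. A solvent model enters by single points alone, on the geometries optimised in the gas phase; each barrier stands above the reactant at its lowest located minimum; all barriers rest on electronic energies from B3LYP-D3(BJ)/def2-SVP. For this step the calculation gives a barrier of 3.5 kcal/mol in a conductor-like polarizable continuum model of acetonitrile and of 3.2 kcal/mol in the SMD (solvation model based on density) continuum model of acetonitrile, and the shift is -0.3 kcal/mol. Across the 171 steps counted in this class, eight of ten shifts lie from -0.3 kcal/mol to -0.2 kcal/mol, around a median of -0.2 kcal/mol; this step is one of the counted; it lies at the lower edge of that span. Turning to a further step of this class, take 0.2 kcal/mol off its barrier in the conductor-like model of acetonitrile to estimate the one in the SMD model of acetonitrile, plus or minus 0.1 kcal/mol, the span's greatest distance from the median; the margin speaks of the shift alone and leaves open whether either model is right. On the present step 3.5 kcal/mol less 0.2 kcal/mol comes out at 3.3 kcal/mol; the barrier computed in the SMD model of acetonitrile is 3.2 kcal/mol, a distance of 0.1 kcal/mol, inside the margin; with nothing taken off the gap would be 0.3 kcal/mol.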